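Notes to self on the cycloaddition of `FC(F)(F)[C:9]([CH:6]=[CH2:7])=[CH2:2]` with `N#C/[CH:1]=[CH:4]/Cl`. Start with what the drawings say. In the diene, the trifluoromethyl group sits on C9, an inner carbon; C9 carries the methylene end C2, and C6 carries the other methylene end C7. In the alkene, C1 bears the cyano group and C4 bears the chlorine, on opposite sides of the double bond as drawn. Neither partner is symmetric, so there are two ways to pair the ends.

The fork. In the para pairing, C7-C1 forms and C2-C4 forms, which gives `N#C[C@@H:1]1[CH2:7][CH:6]=[C:9](C(F)(F)F)[CH2:2][C@H:4]1Cl`: the cyano-bearing carbon joins the methylene end that is remote from the trifluoromethyl group. In the meta pairing, C7-C4 forms and C2-C1 forms, and the cyano-bearing carbon now joins the methylene end next to C9. In both pairings C6-C9 rises to a double bond while C2-C9, C6-C7 and C1-C4 drop to single bonds, and the product is a cyclohexene. Each pairing comes in an endo and an exo version, which makes four paths: endo para, endo meta, exo para, exo meta. In every one the reacting atoms form a ring of six atoms at the transition state.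

Questions to carry along. How long are the two new bonds at each saddle point? How far along is the saddle point overall? How high is each barrier from the common zero, and how wide is the spread over the four?

Geometry, path by path. For endo para, C7-C1 at the transition state of the endo para path, 2.35 Å, is longer than C2-C4, 2.18 Å. For endo meta, C2-C1 at the transition state of the endo meta path, 2.28 Å, is longer than C7-C4, 2.24 Å. For exo para, C2-C4 at the transition state of the exo para path, 2.15 Å, is shorter than C7-C1, 2.38 Å. For exo meta, C2-C1 at the transition state of the exo meta path, 2.33 Å, is longer than C7-C4, 2.19 Å.

Before any word on progress, a convention: bond orders are Wiberg bond orders in the IAO basis and charges are IAO charges, at B3LYP-D3(BJ)/def2-SVP. On the two forming bonds, at the transition state of the endo meta path, C7-C4 and C2-C1 are about equally far along. On position along the path, the transition state is early in all four paths.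

Charges on the alkene carbons, to set the paths side by side. The endo para saddle point carries -0.18 e on C1 at the transition state of the endo para path and -0.12 e on C4. The exo meta saddle point carries -0.20 e on C1 at the transition state of the exo meta path and -0.11 e on C4.

Now the energies, and the convention for them: energies are given in electronic energy at ωB97M-V/def2-TZVP//B3LYP-D3(BJ)/def2-SVP in the gas phase, unless something else is named, and a barrier is counted from the separated molecules. The endo para path has a barrier of 19.8 kcal/mol in electronic energy above the separated molecules at ωB97M-V/def2-TZVP//B3LYP-D3(BJ)/def2-SVP in the gas phase on the endo para path. The endo meta path has a barrier of 20.3 kcal/mol in electronic energy above the separated molecules at ωB97M-V/def2-TZVP//B3LYP-D3(BJ)/def2-SVP in the gas phase on the endo meta path. The exo para path comes to a barrier of 19.4 kcal/mol in electronic energy above the separated molecules at ωB97M-V/def2-TZVP//B3LYP-D3(BJ)/def2-SVP in the gas phase on the exo para path. The exo meta path shows a barrier of 19.2 kcal/mol in electronic energy above the separated molecules at ωB97M-V/def2-TZVP//B3LYP-D3(BJ)/def2-SVP in the gas phase on the exo meta path. Over the four, the computed values span a range of 1.1 kcal/mol between the lowest and the highest value of the barrier in electronic energy above the separated molecules at ωB97M-V/def2-TZVP//B3LYP-D3(BJ)/def2-SVP in the gas phase in the series.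

Pairwise, for later reference. Within the meta pairing, from the exo meta path to the endo meta path the barrier in electronic energy above the separated molecules at ωB97M-V/def2-TZVP//B3LYP-D3(BJ)/def2-SVP in the gas phase goes up by 1.1 kcal/mol, from 19.2 kcal/mol to 20.3 kcal/mol. Across both labels, the barrier in electronic energy above the separated molecules at ωB97M-V/def2-TZVP//B3LYP-D3(BJ)/def2-SVP in the gas phase of the exo meta path and that of the endo para path lie 0.6 kcal/mol apart, which counts as about the same. For the remaining cross pair, the barrier in electronic energy above the separated molecules at ωB97M-V/def2-TZVP//B3LYP-D3(BJ)/def2-SVP in the gas phase on the endo meta path, 20.3 kcal/mol, and that on the exo para path, 19.4 kcal/mol, are about the same.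

What about the product side? There, in rising order of the reaction energy in electronic energy between the separate, relaxed molecules of the two sides at ωB97M-V/def2-TZVP//B3LYP-D3(BJ)/def2-SVP in the gas phase: the endo meta path, -51.8 kcal/mol, and the endo para path, -51.8 kcal/mol, and the exo meta path, -51.8 kcal/mol, and the exo para path, -51.8 kcal/mol, about the same.

Do the barriers look different at the geometry's own level? There the endo meta path has a barrier of 13.8 kcal/mol in electronic energy above the separated molecules at B3LYP-D3(BJ)/def2-SVP in the gas phase on the endo meta path, and the exo meta path has a barrier of 13.0 kcal/mol in electronic energy above the separated molecules at B3LYP-D3(BJ)/def2-SVP in the gas phase on the exo meta path.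

Last, the two exo paths: the barrier in electronic energy above the separated molecules at ωB97M-V/def2-TZVP//B3LYP-D3(BJ)/def2-SVP in the gas phase of the exo para path and that of the exo meta path lie 0.2 kcal/mol apart, which counts as about the same. Verdict from the calculation: the exo meta path and the exo para path lie too close to name a winner.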